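`C[C:4]([CH:7]=[CH2:8])=[CH2:3].C[N:9]=[O:5]>>C[C:4]1=[CH:7][CH2:8][N:9](C)[O:5][CH2:3]1`

`N#C[C:4]([CH:7]=[CH2:8])=[CH2:3].C[N:9]=[O:5]>>C[N:9]1[CH2:8][CH:7]=[C:4](C#N)[CH2:3][O:5]1`

As drawn, from left to right, either reaction is a hetero-Diels-Alder reaction of a diene with a heterodienophile.

One change separates the methyl member from the cyano member: the group on C4, a methyl group in one and a cyano group in the other. Everything else is shared. Each diene is a four-carbon chain, C3, C4, C7, C8, with double bonds at C4-C3 and C8-C7. The heterodienophile in both is the same small molecule: N9 carries a methyl group and is double-bonded to O5. Two bonds form, C8-N9 and C3-O5; no bond breaks outright. C8-C7 drops to a single bond, C4-C3 drops to a single bond, N9-O5 drops to a single bond, and C7-C4 rises to a double bond. Note the position: C4 itself forms no new bond, but it stands next to C3, which bonds to O5. Each product is a six-membered ring of C3, C4, C7, C8, N9 and O5, with a double bond at C7-C4 and the varied group on C4.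

No lower barrier is named where the two lie within 1.0 kcal/mol; each structure is the one optimised in the gas phase, and the solvent model is laid on it by a single point; the zero of both barriers is the separated molecules; all barriers here are electronic energies from one level, B3LYP-D3(BJ)/def2-SVP.

In the gas phase the barrier is 12.1 kcal/mol for the methyl member and 11.4 kcal/mol for the cyano member: the two lie 0.7 kcal/mol apart, too close to call.

For the methyl member the barrier in a conductor-like polarizable continuum model of acetonitrile is 12.4 kcal/mol, for the cyano member it is 11.0 kcal/mol, a gap of 1.4 kcal/mol with the cyano member as the lower.

Set against the gas phase, the conductor-like model of acetonitrile moves the methyl member's barrier by +0.3 kcal/mol and the cyano member's by -0.4 kcal/mol; the cyano member's barrier less the methyl member's makes a gap of -0.7 kcal/mol before the change and of -1.4 kcal/mol after, a move of 0.7 kcal/mol.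

For the 501 pairs counted in this class, which 513 reactions make up, a barrier's move has a median size of 0.9 kcal/mol, a gap's move one of 0.6 kcal/mol, and eight of ten gaps move by no more than 1.3 kcal/mol; the order that is called in the gas phase, in 350 pairs, stands in the conductor-like model of acetonitrile in 322, is turned round in none and is too close to call in 28; this pair is one of those counted.

For a further pair of this class, the estimate of the gap in the conductor-like model of acetonitrile is the gap in the gas phase, to within 1.3 kcal/mol in eight cases of ten; against a gap's 0.6 kcal/mol, a barrier's own median move is 0.9 kcal/mol: more, but not twice as much; the 1.3 kcal/mol comes from the spread of the gaps' moves and holds nothing of the error of the continuum model.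

This pair's own move of the gap, 0.7 kcal/mol, lies within the 1.3 kcal/mol of eight in ten; in the gas phase the two are too close to call; in the conductor-like model of acetonitrile the cyano member has the lower barrier.

How often such an estimate holds was counted on some computed cases of the class; for further cases it may hold less often.

Each member's transition state is the exo one; the endo paths are not compared here. B3LYP-D3(BJ)/def2-SVP puts the gas-phase barriers too low: on the same geometries ωB97M-V/def2-TZVP gives 22.5 kcal/mol for the methyl member and 21.8 kcal/mol for the cyano member.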